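A: Start with what the forecaster could see. It had the two drawn structures, `C=[C:9](C)/[N+:5]([O-:1])=[N:6]/C` and `C=C(C)N(C)N=O`, the list of bonds that change, and the method. It saw no energy, no length and no bond order from the calculation.

B: And what do the drawings alone say?

A: In the reactant the isopropenyl carbon C9 sits on N5, the nitrogen that bears the formal positive charge and the oxide O1. N6 is doubly bonded to N5 and carries a methyl group. In the product C9 sits on N6, N5-N6 has dropped to a single bond, and N5 keeps only O1, now drawn as a nitroso group. C9-N5 breaks and N6-C9 forms.

B: How did the forecaster get from there to a barrier?

A: The forecaster pictured C9 bridging the two nitrogens on its way across. It reasoned that the pi bond of the migrating group would help to carry partial charge while C9 bridges. The forecaster thought that cutting a sigma bond at the oxidised nitrogen would still be costly. It expected the tight bridge across the nitrogen-nitrogen double bond to add to that cost.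

B: And the place of the saddle point along the path?

A: The forecaster judged the product to be a stabilised unit, so it expected no large energy change either way. From that it inferred that the transition state would look like neither end.

B: The two distances?

A: The forecaster assumed that a bridge over so short a nitrogen-nitrogen distance would stretch both partial bonds to C9. It expected the breaking bond to be a little shorter than the forming one, because C9 should still lean toward the positively charged N5.

B: Good. Geometry before energy, then. Where does C9 stand in the optimised saddle point?

A: As a reference, the starting minimum has C9-N5 measuring 1.47 Å at the reactant end of the path. The saddle point has C9-N5 measuring 1.64 Å at the transition state. On this breaking bond, the forecast of 1.98 Å for C9-N5 is 0.34 Å longer than the calculated value.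

B: And the other side of the bridge?

A: There the calculation finds N6-C9 measuring 1.78 Å. The forecast of 2.05 Å for N6-C9 is 0.27 Å longer than the calculated value. When the migration is over, the path ends with N6-C9 measuring 1.41 Å at the product end of the path.

B: Lengths are one yardstick. What about bond orders?

A: A convention is needed here: by bond order is meant the Wiberg bond order in the IAO basis, by charge the IAO charge, at B3LYP-D3(BJ)/def2-SVP. With that, the bridge shows N6-C9 with a bond order of 0.48 at the transition state and C9-N5 with a bond order of 0.59. As a mean, on average the two forming and breaking bonds stand at 40% of their change in bond order.

B: Does the change come in separate phases?

A: On that question, along the path the bonds change in one stage. The same analysis yields a synchronicity of 0.91 at the transition state.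

B: So where on the path does the saddle point lie?

A: For its position, the blind forecast that the transition state would be central holds: the saddle point is central.

B: Now the energies. What is the convention?

A: Throughout, energies are given in electronic energy at ωB97M-V/def2-TZVP//B3LYP-D3(BJ)/def2-SVP in the gas phase, unless something else is named, and a barrier is counted from the minimum at the reactant end of the path. The two end points are linked by a reaction energy in electronic energy between the minima at the two ends of the path at ωB97M-V/def2-TZVP//B3LYP-D3(BJ)/def2-SVP in the gas phase that comes to -8.5 kcal/mol.

B: And the height of the climb?

A: The migration of C9 faces a 53.5 kcal/mol barrier in electronic energy above the minimum at the reactant end of the path at ωB97M-V/def2-TZVP//B3LYP-D3(BJ)/def2-SVP in the gas phase. Against that number, the blind forecast of 38.0 kcal/mol for the barrier in electronic energy above the minimum at the reactant end of the path at ωB97M-V/def2-TZVP//B3LYP-D3(BJ)/def2-SVP in the gas phase lies 15.5 kcal/mol under the calculated value.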